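What stays the same in both reactions? The sulfur compound `CSO` stays, with its hydrogen on oxygen. The triple bond at the end of the carbon chain stays too, and so does the carbon beside it with its two methyl groups. Follow the atoms in the fluoro member: `CC(C)(F)[C:6]#[CH:8].C[S:4][OH:1]>>CC(C)(F)/[CH:6]=[CH:8]/[S@:4](C)=[O:1]`. You can read the step off the drawing. H1 moves from O1 to C6, S4 attaches to C8, the S4-O1 single bond becomes a double bond, and the triple bond becomes a double bond. Two bonds form, C6-H1 and C8-S4, and one breaks, O1-H1.

So where is the one change? It sits on the carbon that carries the two methyl groups, which bears fluorine in `[CH:8]#[C:6]C(C)(C)F` and a 3-chlorophenyl group in `[CH:8]#[C:6]C(C)(C)c1cccc(Cl)c1`. That carbon is bonded to C6 and neither gains nor loses a bond. The varied group therefore stands next to a reacting atom, on neither C6 nor C8.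

You now have some questions to ask. What does this swap do to the barrier? What happens at C6, right beside the change, and what happens at C8, one atom further on?

Take the barrier to begin with. The setting, unless another is named: electronic energy, ωB97M-V/def2-TZVP//B3LYP-D3(BJ)/def2-SVP, the gas phase, with a barrier measured from the separated molecules. In the calculation, going from the 3-chlorophenyl member to the fluoro member lowers the barrier in electronic energy above the separated molecules at ωB97M-V/def2-TZVP//B3LYP-D3(BJ)/def2-SVP in the gas phase by 3.1 kcal/mol, from 14.7 kcal/mol to 11.6 kcal/mol.

Now go to each transition state, one bond at a time. By bond order is meant the Wiberg bond order in the IAO basis, by charge the IAO charge, at B3LYP-D3(BJ)/def2-SVP. Start with C6-H1, the new bond on the carbon beside the change. How far has it come? C6-H1 stands at 36% of its change in bond order at the transition state of the 3-chlorophenyl member, and C6-H1 stands at 31% of its change in bond order at the transition state of the fluoro member.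

H1 is leaving O1, so look at the breaking bond next. What about O1-H1? O1-H1 stands at 37% of its change in bond order at the transition state of the 3-chlorophenyl member, and O1-H1 stands at 32% of its change in bond order at the transition state of the fluoro member. Set these two bonds against each other inside each member: at the transition state of the 3-chlorophenyl member, O1-H1 and C6-H1 are about equally far along, and O1-H1 and C6-H1 are about equally far along at the transition state of the fluoro member.

That leaves C8-S4, the new bond at the chain end. How does it stand beside the other two? C8-S4 is further along than C6-H1 at the transition state of the fluoro member, and at the transition state of the fluoro member, C8-S4 is further along than O1-H1. Put the pair side by side at the sulfur end of the step: the two members are about the same in the share of its change in bond order that C8-S4 has made, the charge on S4, the charge on O1 and the charge on H1, all at the transition state.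

What differs, then? Look at the two carbons of the triple bond. The charge on C6 at the transition state of the fluoro member, -0.20 e, is more negative than that at the transition state of the 3-chlorophenyl member, -0.17 e. And its neighbour across the triple bond? The charge on C8 at the transition state of the fluoro member, -0.20 e, is more positive than that at the transition state of the 3-chlorophenyl member, -0.23 e.

Where do the saddle points stand on the path? The transition state is early in both members. And where does the step end? By the computed energies, the reaction energy in electronic energy between the separate, relaxed molecules of the two sides at ωB97M-V/def2-TZVP//B3LYP-D3(BJ)/def2-SVP in the gas phase for the 3-chlorophenyl member, -31.3 kcal/mol, is higher than that for the fluoro member, -34.5 kcal/mol.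

One last question: what do the two barriers look like at a second level? Computed there, the barrier in electronic energy above the separated molecules at B3LYP-D3(BJ)/def2-SVP in the gas phase for the fluoro member, 6.2 kcal/mol, is lower than that for the 3-chlorophenyl member, 8.5 kcal/mol.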